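The forecaster could see the drawn structures, the bonds that change, and nothing computed. The reactant is `CN(N)/N=C/O`, with labels `CN(N)/N=[CH:3]/[OH:1]`. C3 carries H3 and the hydroxyl oxygen O1, and O1 carries H1. The products are `CN(N)N=[C:3]=[O:1]` and `[H][H]`. As drawn, C3-H3 breaks, O1-H1 breaks, and H1-H3 forms. The reacting atoms C3, H3, H1 and O1 make a ring of four atoms at the transition state. No energy, no length and no bond order was at hand.

How high did the barrier look from there? The forecaster reasoned that two hydrogens would have to come within bonding distance of each other while each was still partly attached to its heavy atom. It reasoned that orbital overlap in such a four-membered array should be poor. The forecaster thought that the new hydrogen molecule and the new carbon-oxygen double bond would give the step little help. It expected the neighbouring nitrogen lone pair to ease the loss of H3 from carbon somewhat, but expected that this would leave the demanding geometry in place. From this the forecaster concluded that the climb should be the kind that goes with loss of dihydrogen in one act from a carbon and its heteroatom neighbour.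

What should the saddle point look like? The forecaster pictured the two hydrogens meeting only once both old bonds were stretched. It expected the new bond to be only somewhat longer than in the free hydrogen molecule. The bond from oxygen to hydrogen was expected to be clearly broken but not yet gone. The forecaster inferred that such a structure would be nearer the products than the reactant and would therefore be late.

Now the geometry. The new bond ends as an H1-H3 distance of 0.76 Å at the product end of the path, and the optimised saddle point has an H1-H3 distance of 1.04 Å at the transition state. On that contact between the hydrogens, the forecast of 0.95 Å for H1-H3 was 0.09 Å too short, which counts as a hit.

The hydroxyl bond starts from an O1-H1 distance of 0.97 Å at the reactant end of the path. At the top of the path the structure has an O1-H1 distance of 1.35 Å at the transition state. The forecast of 1.35 Å for O1-H1 was exactly right, which counts as a hit.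

The third bond of the ring goes from a C3-H3 distance of 1.10 Å at the reactant end of the path to a C3-H3 distance of 1.43 Å at the transition state.

How far has each bond come? A word on terms: by bond order is meant the Wiberg bond order in the IAO basis, by charge the IAO charge, at B3LYP-D3(BJ)/def2-SVP. In these terms H1-H3 has made 30% of its change in bond order at the transition state, and C3-H3 has made 58% of its change in bond order. For the hydroxyl bond, O1-H1 has made 72% of its change in bond order. The carbon-oxygen bond shows a bond order of 1.38 for C3-O1. Over the ring, on average the three forming and breaking bonds stand at 53% of their change in bond order, and the calculation finds a synchronicity of 0.78 at the transition state. As for where the saddle point lies along the path, the blind forecast that the transition state would be late does not hold: this is a central transition state.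

What does the climb cost? The convention comes in here: what follows is electronic energy at ωB97M-V/def2-TZVP on geometries from B3LYP-D3(BJ)/def2-SVP in the gas phase wherever nothing else is named, with each barrier counted from the minimum at the reactant end of the path. The two ends of the path are separated by a 17.5 kcal/mol reaction energy in electronic energy between the minima at the two ends of the path at ωB97M-V/def2-TZVP//B3LYP-D3(BJ)/def2-SVP in the gas phase. Between them stands a barrier in electronic energy above the minimum at the reactant end of the path at ωB97M-V/def2-TZVP//B3LYP-D3(BJ)/def2-SVP in the gas phase that comes to 82.8 kcal/mol. Against this figure, the blind forecast of 75.0 kcal/mol for the barrier in electronic energy above the minimum at the reactant end of the path at ωB97M-V/def2-TZVP//B3LYP-D3(BJ)/def2-SVP in the gas phase was 7.8 kcal/mol too low.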